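Which bonds are made and broken in `COC(=O)[N-:3][N+:2](C)=[CH2:9].CN(C)[CH:1]=[CH2:5]>>COC(=O)[N:3]1[N:2](C)[CH2:9][C@@H:1](N(C)C)[CH2:5]1`, and what barrier does this step have?

The step drawn here, read from left to right, is a 1,3-dipolar cycloaddition of an azomethine imine to an alkene.

The bonds to be made are C9-C1 and N3-C5. No bond breaks: C9-N2 drops to a single bond, and C1-C5 drops to a single bond. In `COC(=O)[N-:3][N+:2](C)=[CH2:9]`, N3 carries the negative charge and the methoxycarbonyl group. N2 carries the positive charge and a methyl group, and it is double-bonded to the methylene carbon C9. In `CN(C)[CH:1]=[CH2:5]`, C1 bears the dimethylamino group and one hydrogen, and it is double-bonded to the terminal methylene carbon C5. C9 therefore bonds to the carbon with the dimethylamino group, and N3 bonds to the terminal carbon. The product `COC(=O)[N:3]1[CH2:5][C@H:1](N(C)C)[CH2:9][N:2]1C` has a new five-membered ring of two nitrogens and three carbons, and neither nitrogen bears a formal charge. C1 is now a stereocentre carrying hydrogen, the dimethylamino group, C9 and C5.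

Both barriers are electronic energies in the gas phase, counted from the separated molecules, on geometries from B3LYP-D3(BJ)/def2-SVP. The transition state computed for this step is the endo one. From M06-2X/def2-TZVP to ωB97M-V/def2-TZVP this step's barrier goes from 16.3 kcal/mol to 15.2 kcal/mol: by -1.1 kcal/mol. In its class 339 steps are computed alike, median move -0.7 kcal/mol; eight of ten are found in the span from -1.2 kcal/mol to -0.1 kcal/mol: this step lies inside that span. For a next step computed alike expect the barrier at ωB97M-V/def2-TZVP within 0.6 kcal/mol of its barrier at M06-2X/def2-TZVP plus the class's median: no fewer than eight of ten counted steps lay within the allowance. Left as it stands, this step's 16.3 kcal/mol at M06-2X/def2-TZVP lies 1.1 kcal/mol from its barrier at ωB97M-V/def2-TZVP; the sum with the median is 15.6 kcal/mol, 0.4 kcal/mol the distance left: within the allowance. The 339 steps counted include this step.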